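What could the forecaster see, and what could it not? It had the structures and the bonds that change, along with the level, the medium and what was asked. It had no number of the calculation. The reaction as drawn is `C(c1nc(no1)-c1ccc(cc1)C(F)(F)F)O[c:5]1ccc([c:1]([cH:2]1)Br)C(=O)C(C)=C.[CH3:4]>>C1(C(C(C)=C)=O)[C:1]([C@@H:2]([C:5](=CC=1)OCc1nc(no1)-c1ccc(C(F)(F)F)cc1)[CH3:4])Br`.

The change drawn is an attack of a small carbon radical on a ring carbon of a six-membered aromatic ring.

What has to be known first is which carbon takes the methyl radical. In the drawing it is C2, a ring carbon with one hydrogen, set between C1, which bears the bromine, and C5, which bears the ether oxygen. C2-C4 forms, and C2-C1 and C5-C2 each drop to a single bond.

How high should the barrier be, from the structures alone? The forecaster reasoned that the new bond would cost the ring its aromatic character and give the step a real barrier. It reasoned that spin would land on C1, on C5 and on the ring carbon para to C2. The forecaster expected the oxygen lone pair to help at C5 and the bromine to help somewhat at C1. The acyl group was thought to act mainly by inductive withdrawal. These effects were expected to bring the electronic barrier a little below that of plain benzene. The two ortho substituents should add a small penalty. The forecaster argued that lost translational and rotational entropy should add to the free energy barrier, since two species would become one. It pictured an early transition state with a nearly flat ring. It reasoned that the forming C2-C4 bond should therefore remain well beyond a normal single bond.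

Each of these claims needs a number. For the energies, values are gas-phase free energy (low modes treated after Grimme, 298 K, 1 atm), measured from the isolated molecules. The neural network potential OrbMol v2 provided both geometries and energies.

How high does the barrier lie? The calculation gives a barrier of 16.8 kcal/mol. The blind forecast of 17.0 kcal/mol for the barrier lay 0.2 kcal/mol too high. The path started from one initial conformer.

And the balance between the two sides? The step has a reaction energy of -8.3 kcal/mol between the separated, relaxed molecules of both sides.

What of the ring bonds at C2? In the reactant the ring shows C2-C1 measuring 1.38 Å at the start of the path and a C5-C2 distance of 1.39 Å at the start of the path. At the saddle point the ring shows C2-C1 at 1.40 Å at the saddle point and a C5-C2 distance of 1.41 Å at the saddle point. In the product the optimised structure has C2-C1 at 1.50 Å at the end of the path and a C5-C2 distance of 1.50 Å at the path's product end.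

That leaves the new bond. The product has a C2-C4 distance of 1.54 Å at the end of the path, and the saddle point has C2-C4 at 2.21 Å at the transition state. The guess of 2.27 Å for C2-C4 was 0.06 Å too long. The potential imitates ωB97M-V with def2-TZVPD. The energy of the separated reactants was raised by four tenths of a kcal/mol, a correction fitted to DFT on related steps.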